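`C[Si](C)(C)[C:8]1=[CH:4][C:3](=O)[C@@H:1]1F`

A: The trimethylsilyl group sits on C8, an alkene carbon of the four-membered ring. The fluorine sits on C1, the saturated ring carbon, which is bonded to C8 and to the carbonyl carbon C3.

B: Write out the step as drawn.

A: Here it is: `C[Si](C)(C)[C:8]1=[CH:4][C:3](=O)[C@@H:1]1F>>C[Si](C)(C)/[C:8]([CH:4]=[C:3]=O)=[CH:1]/F`.

B: What has to change?

A: C3-C1 breaks. C3-C4 rises to a double bond, C8-C1 rises to a double bond, and C4-C8 drops to a single bond.

A: As drawn, from left to right, this step is an electrocyclic ring opening of a cyclobutenone to a vinylketene.

B: What would one expect from the structures alone?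

A: The forecaster reasoned that the whole cost would lie in stretching C3-C1 and twisting C1. It reasoned that the silyl group would lower the barrier a little. It argued that the fluorine would rotate inward, toward the breaking bond. It expected that sense of rotation to raise the barrier above that of the unsubstituted parent.

B: And the energy of the product side?

A: The forecaster expected the ring opening to release energy and the new ketene to cost energy. It expected the silyl group to offset that cost only in part. It guessed that the vinylketene would lie above the cyclobutenone.

B: Then let us have the calculation. How are the energies counted?

A: Barriers are counted from the reactant at its lowest located minimum; unless something else is named they are given in electronic energy, in the gas phase, at ωB97M-V/def2-TZVP//B3LYP-D3(BJ)/def2-SVP.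

B: How high is the saddle point?

A: The calculation gives a barrier of 38.9 kcal/mol in electronic energy above the reactant at its lowest located minimum at ωB97M-V/def2-TZVP//B3LYP-D3(BJ)/def2-SVP in the gas phase. The blind forecast of 39.0 kcal/mol for the barrier in electronic energy above the reactant at its lowest located minimum at ωB97M-V/def2-TZVP//B3LYP-D3(BJ)/def2-SVP in the gas phase came out 0.1 kcal/mol too high, which counts as a hit.

B: That is the bare electronic energy. What comes next?

A: Zero-point energy brings a barrier of 37.0 kcal/mol in electronic energy with zero-point energy above the reactant at its lowest located minimum at ωB97M-V/def2-TZVP//B3LYP-D3(BJ)/def2-SVP in the gas phase.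

B: And the enthalpy?

A: The enthalpy of activation is the heat content of the saddle point minus that of the reactant, with zero-point and thermal energy included. For this step the enthalpy gives a barrier of 37.1 kcal/mol in enthalpy above the reactant at its lowest located minimum at ωB97M-V/def2-TZVP//B3LYP-D3(BJ)/def2-SVP in the gas phase.

B: Now free energy.

A: Here we have a barrier of 36.6 kcal/mol in free energy (harmonic, 1 atm) above the reactant at its lowest located minimum at ωB97M-V/def2-TZVP//B3LYP-D3(BJ)/def2-SVP in the gas phase. Going from electronic energy to free energy (harmonic, 1 atm) at B3LYP-D3(BJ)/def2-SVP in the gas phase lowers the barrier, counted from the reactant at its lowest located minimum, by 2.3 kcal/mol.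

B: What about the low modes?

A: Their treatment gives a barrier of 36.7 kcal/mol in free energy (low modes after Grimme, 1 atm) above the reactant at its lowest located minimum at ωB97M-V/def2-TZVP//B3LYP-D3(BJ)/def2-SVP in the gas phase.

B: And the standard state?

A: Changing it brings a barrier of 36.6 kcal/mol in free energy (harmonic, 1 M) above the reactant at its lowest located minimum at ωB97M-V/def2-TZVP//B3LYP-D3(BJ)/def2-SVP in the gas phase, beside a barrier of 36.7 kcal/mol in free energy (low modes after Grimme, 1 M) above the reactant at its lowest located minimum at ωB97M-V/def2-TZVP//B3LYP-D3(BJ)/def2-SVP in the gas phase.

B: Is there a second zero for the count?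

A: The end of the path supplies one, with a barrier of 38.9 kcal/mol in electronic energy above the minimum at the reactant end of the path at ωB97M-V/def2-TZVP//B3LYP-D3(BJ)/def2-SVP in the gas phase.

B: Where does the step lead?

A: The path ends at a reaction energy of -4.0 kcal/mol in electronic energy between the minima at the two ends of the path at ωB97M-V/def2-TZVP//B3LYP-D3(BJ)/def2-SVP in the gas phase. The separate molecules give a reaction energy of -4.3 kcal/mol in electronic energy between the separate, relaxed molecules of the two sides at ωB97M-V/def2-TZVP//B3LYP-D3(BJ)/def2-SVP in the gas phase. The geometry method gives a reaction energy of -7.0 kcal/mol in electronic energy between the minima at the two ends of the path at B3LYP-D3(BJ)/def2-SVP in the gas phase. The blind forecast of 7.0 kcal/mol for the reaction energy in electronic energy between the separate, relaxed molecules of the two sides at ωB97M-V/def2-TZVP//B3LYP-D3(BJ)/def2-SVP in the gas phase came out 11.3 kcal/mol too high.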